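`N#Cc1cccc([S@@:1]([CH2:6][CH:4]=[CH2:8])=[O:7])c1`

Five atoms form the ring at the saddle point in which the bonds change, S1, O7, C8, C4 and C6, and they belong to this step: `N#Cc1cccc([S@@:1]([CH2:6][CH:4]=[CH2:8])=[O:7])c1>>N#Cc1cccc([S:1][O:7][CH2:8][CH:4]=[CH2:6])c1`. On the left, S1 carries O7, the benzene ring with its cyano group, and a three-carbon chain attached through C6. On the right, O7 stands between S1 and C8. C8-O7 forms and C6-S1 breaks. C8-C4 drops to a single bond, C4-C6 gains double-bond character and S1-O7 drops to a single bond. The step drawn here, read from left to right, is a [2,3]-sigmatropic rearrangement of an allylic sulfoxide or selenoxide (the Mislow-Evans type).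

What has to be known before a barrier for this step can be quoted? Its level, to begin with. The saddle point and the minima on both sides were optimised at B3LYP-D3(BJ)/def2-SVP, and every other level here is a single point on those structures. How many kilocalories hang on the choice of level? Does the reaction energy keep its sign from one level to another? Energies are given in electronic energy at B3LYP-D3(BJ)/def2-SVP in the gas phase and a barrier is counted from the reactant at its lowest located minimum, unless something else is named.

Take first a level that keeps the basis set of the geometry and has another functional. Here, going from B3LYP-D3(BJ)/def2-SVP to PBE0-D3(BJ)/def2-SVP//B3LYP-D3(BJ)/def2-SVP, in electronic energy in the gas phase, raises the barrier, counted from the reactant at its lowest located minimum, by 3.2 kcal/mol. The next level has that same functional with another basis set. For this pair, going from B3LYP-D3(BJ)/def2-SVP to PBE0-D3(BJ)/def2-TZVP//B3LYP-D3(BJ)/def2-SVP, in electronic energy in the gas phase, raises the barrier, counted from the reactant at its lowest located minimum, by 9.1 kcal/mol. Now the second basis set stays and a third functional enters. In this case, going from B3LYP-D3(BJ)/def2-SVP to M06-2X/def2-TZVP//B3LYP-D3(BJ)/def2-SVP, in electronic energy in the gas phase, raises the barrier, counted from the reactant at its lowest located minimum, by 11.3 kcal/mol. One level remains, with a functional and a basis set of its own. For it, going from B3LYP-D3(BJ)/def2-SVP to ωB97X-D/6-311+G(d,p)//B3LYP-D3(BJ)/def2-SVP, in electronic energy in the gas phase, raises the barrier, counted from the reactant at its lowest located minimum, by 8.1 kcal/mol.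

What, then, are the barriers themselves? The calculation begins from a barrier that comes to 11.2 kcal/mol in electronic energy above the reactant at its lowest located minimum at B3LYP-D3(BJ)/def2-SVP in the gas phase. Next comes a barrier that comes to 14.4 kcal/mol in electronic energy above the reactant at its lowest located minimum at PBE0-D3(BJ)/def2-SVP//B3LYP-D3(BJ)/def2-SVP in the gas phase. Then stands a barrier that comes to 20.3 kcal/mol in electronic energy above the reactant at its lowest located minimum at PBE0-D3(BJ)/def2-TZVP//B3LYP-D3(BJ)/def2-SVP in the gas phase. After that comes a barrier that comes to 22.5 kcal/mol in electronic energy above the reactant at its lowest located minimum at M06-2X/def2-TZVP//B3LYP-D3(BJ)/def2-SVP in the gas phase. The series closes with a barrier that comes to 19.3 kcal/mol in electronic energy above the reactant at its lowest located minimum at ωB97X-D/6-311+G(d,p)//B3LYP-D3(BJ)/def2-SVP in the gas phase.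

The sceptic still has to ask about the two ends of the step, the sulfoxide and its rearranged partner. For them the calculation arrives at a reaction energy that comes to -10.3 kcal/mol in electronic energy between the reactant and the product, each at its lowest located minimum at B3LYP-D3(BJ)/def2-SVP in the gas phase. Next comes a reaction energy that comes to -8.9 kcal/mol in electronic energy between the reactant and the product, each at its lowest located minimum at PBE0-D3(BJ)/def2-SVP//B3LYP-D3(BJ)/def2-SVP in the gas phase. Then stands a reaction energy that comes to 2.4 kcal/mol in electronic energy between the reactant and the product, each at its lowest located minimum at PBE0-D3(BJ)/def2-TZVP//B3LYP-D3(BJ)/def2-SVP in the gas phase. After that comes a reaction energy that comes to -2.6 kcal/mol in electronic energy between the reactant and the product, each at its lowest located minimum at M06-2X/def2-TZVP//B3LYP-D3(BJ)/def2-SVP in the gas phase. The series closes with a reaction energy that comes to -7.0 kcal/mol in electronic energy between the reactant and the product, each at its lowest located minimum at ωB97X-D/6-311+G(d,p)//B3LYP-D3(BJ)/def2-SVP in the gas phase. Outside that comparison, ωB97M-V/def2-TZVP, which benchmarks usually find more accurate, gives this step a barrier of 23.4 kcal/mol and a reaction energy of -0.4 kcal/mol on the same geometries. In solution an allylic sulfoxide is as a rule more stable than its sulfenate, so that rearrangement usually runs slightly uphill.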